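Which bonds have to be made and broken among the labelled atoms of the step `C[Si](C)(C)O[C:9]([CH:2]=[CH2:8])=[CH2:3].[CH2:1]=[S:5]>>C[Si](C)(C)O[C:9]1=[CH:2][CH2:8][CH2:1][S:5][CH2:3]1`?

The step drawn here, read from left to right, is a hetero-Diels-Alder reaction of a diene with a thiocarbonyl compound.

The bonds to make are C8-C1 and C3-S5. No pair of bonded atoms separates: C9-C3, C8-C2 and C1-S5 each drop to a single bond, and C2-C9 rises to a double bond.

Two molecules stand on the left. The diene is a chain of four carbons, C3, C9, C2 and C8. Its two ends, C3 and C8, are methylene carbons with two hydrogens each. Its inner carbon C2 bears one hydrogen, and its inner carbon C9 bears a trimethylsilyloxy group, bonded through oxygen. The partner is thioformaldehyde, the smallest thiocarbonyl compound as drawn: C1 is a methylene carbon with two hydrogens, and the sulfur S5 is bonded to C1 alone.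

One molecule stands on the right, a six-membered ring of five carbons and one sulfur atom. It is a silyl enol ether and a cyclic thioether. In this product S5 has two carbon neighbours, C1 and C3, and C1 has C8 as its carbon neighbour.

By reaction energy is meant the difference between the separate, relaxed molecules of the two sides; the two levels differ in how the energy is computed, not in the structures: the geometries are those of B3LYP-D3(BJ)/def2-SVP; the comparison is of electronic energies in the gas phase.

From B3LYP-D3(BJ)/def2-SVP to B3LYP-D3(BJ)/def2-TZVP this step's reaction energy goes from -45.8 kcal/mol to -41.4 kcal/mol: a shift of +4.4 kcal/mol.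

Over 160 counted steps of this class, the median shift is +5.4 kcal/mol, with eight of ten between +4.4 kcal/mol and +6.3 kcal/mol; this step is not among those counted; it lies at the lower end of that span.

As to a further step of the class, its reaction energy at B3LYP-D3(BJ)/def2-SVP plus 5.4 kcal/mol stands for the one at B3LYP-D3(BJ)/def2-TZVP; 1.0 kcal/mol is the margin, that span's farthest reach from its median; the margin is on the shift between the two levels alone, not on how accurate either level is.

Applied to this step, the rule turns -45.8 kcal/mol into -40.4 kcal/mol (plus 5.4 kcal/mol); the value computed at B3LYP-D3(BJ)/def2-TZVP is -41.4 kcal/mol, 1.0 kcal/mol away, inside the margin; taken over unchanged, the value at B3LYP-D3(BJ)/def2-SVP would lie 4.4 kcal/mol from the one at B3LYP-D3(BJ)/def2-TZVP.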